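I start at the reactant end, with the drawn structures in front of me. Here is the step: `C=CC[N+:8](=[CH2:9])[O-:1].C1C[CH:7]=[CH:6]O1>>C=CC[N:8]1[CH2:9][C@@H:7]2CCO[C@@H:6]2[O:1]1`. As drawn, from left to right, this step is a 1,3-dipolar cycloaddition of a nitrone to an alkene.

I take the nitrone. N8 carries the formal positive charge and O1 the formal negative charge. N8 is double-bonded to C9, a methylene end, and singly bonded to O1. N8 also bears a three-carbon chain that ends in a carbon-carbon double bond. That chain has no labelled atom, and I set it aside.

Now the alkene. It is a ring of five atoms, one of them oxygen. C7 and C6 are the two doubly bonded carbons. C6 is joined to the ring oxygen. C7 is joined to a ring methylene.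

Next I match the ends against the product. C9 is bonded to C7 there, and O1 is bonded to C6. So two bonds form: C9-C7 and O1-C6. C9-N8 drops to a single bond. C7-C6 drops to a single bond. N8 stays bonded to C9 and to O1, so N8, C9, C7, C6 and O1 close a new ring, fused to the old one along C7-C6. The formal charges on N8 and O1 are gone in the drawn product. The transition state on this path is endo.

I have my atoms, and I fix my terms now. By bond order is meant the Wiberg bond order in the IAO basis, by charge the IAO charge. Unless something else is named, an energy here is an electronic energy at B3LYP-D3(BJ)/def2-SVP in the gas phase and a barrier is counted from the complex of the two partners.

How far apart do C9 and C7 stand, and O1 and C6, near the start of the stretch? At 2% of the stretch of the path in which the bonds change, the electronic energy at B3LYP-D3(BJ)/def2-SVP in the gas phase is 7.4 kcal/mol above the complex of the two partners, with C9-C7 at 2.71 Å (bond order 0.06), O1-C6 at 2.58 Å (0.06).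

Where does the transition state lie? 39% of the stretch of the path in which the bonds change lies before the transition state. At the transition state the two forming bonds stand, on average, at 33% of their change in bond order; under 40% counts as early and over 60% as late, so it is early; the per cent of the stretch measures something else, the place on the way.

How high is that saddle point? The climb comes out as a barrier of 15.6 kcal/mol in electronic energy above the complex of the two partners at B3LYP-D3(BJ)/def2-SVP in the gas phase. Beside it stands a barrier of 19.7 kcal/mol in electronic energy above the complex of the two partners at ωB97M-V/def2-TZVP//B3LYP-D3(BJ)/def2-SVP in the gas phase. The path runs in one stage.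

Beyond the saddle point I look again at C9, C7, O1 and C6. At 52% of the stretch of the path in which the bonds change, the electronic energy at B3LYP-D3(BJ)/def2-SVP in the gas phase is 12.9 kcal/mol above the complex of the two partners, with C9-C7 at 1.99 Å (bond order 0.61), O1-C6 at 2.12 Å (0.41). The path goes on beyond the point at 52% of that stretch: the energy there is still 41.8 kcal/mol above the minimum at the product end of the path. The calculation puts the step at a -28.9 kcal/mol reaction energy in electronic energy between the minima at the two ends of the path at B3LYP-D3(BJ)/def2-SVP in the gas phase.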